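What changes, atom by atom, when the molecule on the left of this step becomes the one on the right?

Begin with the groups at the reacting atoms in `C[C:3](=[CH:6][CH-:4][N+:5](C1CCC1)=[CH2:10])[CH3:9]>>C[C:3](/[CH:6]=[CH:4]\[N:5](C1CCC1)[CH3:10])=[CH2:9]`, where C3 carries C9 and a second methyl group, and N5 carries C10 and a cyclobutyl group. The step drawn here, read from left to right, is a [1,6] shift of hydrogen from a methyl group, cis to the dipole on the far carbon of the vinyl group, to the methylene end of a vinyl azomethine ylide, giving an N-methyl-1-aminodiene.

The left-hand molecule is the ylide. In it, C10 is a methylene carbon joined to N5 by a double bond, N5 bears a positive formal charge, and C4 bears a negative one. C9 is a methyl carbon, and C3-C6 is drawn as a double bond. The right-hand molecule is the aminodiene, with no formal charge on any atom. The bond H9-C9 breaks, and H9-C10 forms as a new bond, giving a methyl carbon at C10. C9-C3 rises to a double bond, and C9 is then a methylene end. C3-C6 drops to a single bond. C6-C4 rises to a double bond, drawn with C3 and N5 cis to each other. N5-C10 drops to a single bond. The diene runs through C9, C3, C6 and C4, and N5 is an amine nitrogen attached at C4.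

Energies, geometries and harmonic frequencies alike come from B3LYP-D3(BJ)/def2-SVP, gas phase; the class is one in which one molecule becomes another; both reaction energies are differences between the reactant and the product, each at its lowest located minimum, product side less reactant side. The correction of this step is +1.0 kcal/mol: its reaction energy is -18.9 kcal/mol in electronic energy and -17.9 kcal/mol with zero-point energy. Zero-point energy is what vibrations hold even at absolute zero, and the correction is its change from the reactant side to the product side; as many molecules leave as entered, and what changes is how stiff the vibrations are. Leaving the class aside and counting all 17,607 computed steps in which one molecule becomes another, none larger than 26 non-hydrogen atoms, the median correction is 0.0 kcal/mol, four in five from -0.9 kcal/mol to +1.9 kcal/mol; for a step whose class is not counted, that gives the rule by the count of molecules: the electronic reaction energy as it stands, margin 1.9 kcal/mol. Counting this class alone, 127 steps give a median correction of +1.0 kcal/mol, four in five between +0.6 kcal/mol and +1.6 kcal/mol; this step's own correction lies inside that range. The reaction energy with zero-point energy of a further step of this class is estimated as its electronic reaction energy plus 1.0 kcal/mol, the margin being 0.6 kcal/mol, that range's farthest reach from its median, which covers at least four in five of the counted steps; a margin here is on the correction alone, not on the reaction energy's own accuracy; this class's margin exceeds half of its median correction (0.6 kcal/mol against 1.0 kcal/mol): four in five counted steps are corrected the same way, by anything from +0.6 kcal/mol to +1.6 kcal/mol, so the class's rule gives the sign rather than the amount. This step by the count of molecules: -18.9 kcal/mol unchanged, against -17.9 kcal/mol from the calculation, a gap of 1.0 kcal/mol, inside the count's margin of 1.9 kcal/mol. The class's rule on this step: -18.9 kcal/mol plus 1.0 kcal/mol gives -17.9 kcal/mol, which is the computed value to the tenth; the nearer estimate is the class's.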